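What does this azomethine ylide do to this alkene, and how high is the barrier on the way? Let us begin with what the drawing itself tells us, and take the atoms one at a time.

The step as drawn is `C/[N+:3]([CH2-:1])=[CH:4]/[C:5](C)=O.C[C:6](C(F)(F)F)=[CH2:9]>>C[N:3]1[CH2:1][C@@:6](C)(C(F)(F)F)[CH2:9][C@@H:4]1[C:5](C)=O`.

In the ylide, N3 is the middle atom: it bears a methyl group and the formal positive charge, and it is joined to C1 and to C4. C1 is a methylene end with the formal negative charge. C4 carries one hydrogen and the carbonyl carbon C5, and C5 bears a methyl group beside its oxygen. In the alkene, C9 is a methylene end, and its neighbour C6 carries a methyl group and a trifluoromethyl group.

The right side of the drawing tells us which atoms meet. C1 is bonded to C6 there, and C4 to C9. Read as changes, C4-C9 forms, C1-C6 forms, and C9-C6 and N3-C4 each drop to a single bond. The methyl and trifluoromethyl groups stay on C6, and the carbonyl group stays on C4. Going round the new ring from N3, we pass C1, C6, C9 and C4. The product as drawn holds a five-membered ring with the nitrogen in it and carries no formal charge, and C4 and C6 are stereocentres in it.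

The step drawn here, read from left to right, is a 1,3-dipolar cycloaddition of an azomethine ylide to an alkene.

What the drawing leaves open is the energy along the way and the place of its summit. For all that comes now, unless the sentence names something else, read every energy as electronic energy at B3LYP-D3(BJ)/def2-SVP in the gas phase and every barrier as measured from the complex of the two partners. Where bonds are followed, the bond orders are of Wiberg's kind, in the IAO basis. The path runs in one stage.

For the atom pairs C4 with C9 and C1 with C6, 3% of the way along the stretch of the path in which the bonds change, the electronic energy at B3LYP-D3(BJ)/def2-SVP in the gas phase lies 2.5 kcal/mol above the complex of the two partners; C4-C9 measures 2.77 Å (bond order 0.07), C1-C6 measures 2.78 Å (0.07).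

Where does the transition state lie? The transition state lies at 42% of the stretch of the path in which the bonds change.

How far have the two forming bonds come there? The two forming bonds have made 30% of their change in bond order at the transition state, on average: by that measure (under 40% early, over 60% late) it is early; where it lies on the way, in per cent of the stretch, is another measure.

And how high is it? The calculation puts the climb at a 7.2 kcal/mol barrier at B3LYP-D3(BJ)/def2-SVP in the gas phase, in electronic energy, above the complex of the two partners. Beside it stands a 9.3 kcal/mol barrier at ωB97M-V/def2-TZVP//B3LYP-D3(BJ)/def2-SVP in the gas phase, in electronic energy, above the complex of the two partners. The transition state has the exo shape, and it is s-cis at the carbonyl group on C4. Endo and exo go by the alkene's methyl group here, and not by its trifluoromethyl group.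

Return now to C4-C9 and C1-C6: 76% of the way along the stretch of the path in which the bonds change, the electronic energy at B3LYP-D3(BJ)/def2-SVP in the gas phase lies 7.9 kcal/mol below the complex of the two partners; C4-C9 measures 2.01 Å (bond order 0.70), C1-C6 measures 1.86 Å (0.77).

The path goes on beyond the point at 76% of that stretch: the energy there is still 30.7 kcal/mol above the minimum at the product end of the path. For the whole step, the calculation gives a -38.6 kcal/mol reaction energy at B3LYP-D3(BJ)/def2-SVP in the gas phase, in electronic energy, between the minima at the two ends of the path. On the same geometries the more reliable ωB97M-V/def2-TZVP gives this step a reaction energy of -46.9 kcal/mol.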